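`[CH2:6]=[N+:2]=[N-:1].Fc1cc(F)cc([C:4]#[CH:5])c1>>Fc1cc(F)cc([C:4]2=[CH:5][N:1]=[N:2][CH2:6]2)c1`

`[CH2:6]=[N+:2]=[N-:1].Fc1c(F)c(F)c([C:4]#[CH:5])c(F)c1F>>Fc1c(F)c(F)c([C:4]2=[CH:5][N:1]=[N:2][CH2:6]2)c(F)c1F`

The two reactions drawn here belong to one class: read from left to right, each is a 1,3-dipolar cycloaddition of a diazo compound to an alkyne.

Both reactions use the same diazo partner, diazomethane, and the same kind of alkyne, a terminal one. Diazomethane is a chain of three atoms: C6, a methylene carbon, is doubly bonded to the central N2, which carries the positive charge, and N2 is doubly bonded to the end nitrogen N1, which carries the negative charge. In the alkyne, C4 and C5 share the triple bond; C5 carries a hydrogen and C4 carries an aromatic ring. The bond changes on the scheme are the same for the two reactions. Two new bonds form: C6-C4 and N1-C5. No bond breaks outright as drawn. C6-N2 drops to a single bond and C4-C5 drops to a double bond, while N2-N1 is drawn double on both sides of the arrow. The one change between the reactions is the aromatic ring on C4, an atom that takes on a new bond. The 3,5-difluorophenyl member has fluorine on two ring carbons, with one ring carbon between each of them and the carbon joined to C4, and hydrogen on the other three. The pentafluorophenyl member has fluorine on every ring carbon apart from the one joined to C4. Each product is a five-membered ring of C4, C5, N1, N2 and C6, with the fluorinated aromatic ring still on C4.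

Gaps of 1.0 kcal/mol or less are left uncalled; no structure is optimised anew for either level: the geometries are those of B3LYP-D3(BJ)/def2-SVP; the zero of both barriers is the separated molecules; all barriers here are electronic energies in the gas phase.

The 3,5-difluorophenyl member's barrier stands at 18.3 kcal/mol and the pentafluorophenyl member's at 17.0 kcal/mol at M06-2X/def2-TZVP; between the two lies a gap of 1.3 kcal/mol, the pentafluorophenyl member being the lower.

At ωB97M-V/def2-TZVP the barrier is 16.8 kcal/mol for the 3,5-difluorophenyl member and 15.6 kcal/mol for the pentafluorophenyl member, a gap of 1.2 kcal/mol with the pentafluorophenyl member as the lower.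

The 3,5-difluorophenyl member's barrier moves by -1.5 kcal/mol from M06-2X/def2-TZVP to ωB97M-V/def2-TZVP, the pentafluorophenyl member's by -1.4 kcal/mol; taken as the pentafluorophenyl member's barrier less the 3,5-difluorophenyl member's, the gap is -1.3 kcal/mol at M06-2X/def2-TZVP and -1.2 kcal/mol at ωB97M-V/def2-TZVP, a move of 0.1 kcal/mol.

Taking the counted pairs of the class together, 329 pairs of 315 reactions, by size, the median move is 1.7 kcal/mol for a barrier and 0.2 kcal/mol for a gap, and eight gaps of ten move by 0.5 kcal/mol or less; 252 of the pairs have a gap that is called at M06-2X/def2-TZVP: at ωB97M-V/def2-TZVP the order is kept in 239 of these, turned round in none and too close to call in 13; the count holds this pair too.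

When a further pair of the class is taken up, take the gap at M06-2X/def2-TZVP as the estimate of the gap at ωB97M-V/def2-TZVP, usually to within 0.5 kcal/mol; a barrier by itself moves by 1.7 kcal/mol in the median, at least twice as far as a gap (0.2 kcal/mol); what is counted is how the change of level carries through a pair, not the error of either level.

With 0.1 kcal/mol, the move of this pair's gap lies within the 0.5 kcal/mol that eight of ten keep; the pentafluorophenyl member has the lower barrier at M06-2X/def2-TZVP and at ωB97M-V/def2-TZVP alike: the order holds.

How often such an estimate holds was counted on some computed cases of the class; for further cases it may hold less often.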